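Two cyclopentenes, `FC(F)(F)[C:4]1=[CH:9][CH2:3]C[CH2:8]1` and `CN(C)C(=O)[C:4]1=[CH:9][CH2:3]C[CH2:8]1`. They differ at C4 alone. One carries a trifluoromethyl group there, the other a dimethylcarbamoyl group. Now the reacting atoms. C3 gives up H3, C8 gives up H8, and H3-H8 forms. Two bonds break and one forms. C3-C9 rises to a double bond. C4-C8 rises to a double bond. C9-C4 drops to a single bond. C4 itself loses no hydrogen, but it is an end of the double bond that moves. C8 is its direct neighbour, and C8 loses a hydrogen. C3 lies beyond C9. I fix that: the change sits on a carbon of the moving double bond, next to one breaking bond.

I take the forecast next. The forecaster reasoned that a group on C4 would feel the transition state directly. It reasoned that the carbonyl of the dimethylcarbamoyl group would take up electron density from the diene-like array at the transition state. The forecaster thought that the trifluoromethyl group would offer no delocalisation of this kind. The forecaster concluded that the dimethylcarbamoyl member should have the lower barrier. The forecaster argued that the gap should stay limited, since the hybridisation of C4 would stay unchanged.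

Unless something else is named, an energy here is an electronic energy at ωB97M-V/def2-TZVP on geometries from B3LYP-D3(BJ)/def2-SVP in the gas phase, and a barrier is counted from the reactant at its lowest located minimum. On the order of the two members, the blind forecast that the dimethylcarbamoyl member would have the lower barrier holds: the barrier in electronic energy above the reactant at its lowest located minimum at ωB97M-V/def2-TZVP//B3LYP-D3(BJ)/def2-SVP in the gas phase for the trifluoromethyl member, 65.7 kcal/mol, is higher than that for the dimethylcarbamoyl member, 64.2 kcal/mol. The blind forecast of 1.5 kcal/mol for the gap by which the dimethylcarbamoyl member would lie below the other, both barriers taken in electronic energy above the reactant at its lowest located minimum at ωB97M-V/def2-TZVP//B3LYP-D3(BJ)/def2-SVP in the gas phase, came out exactly right, which counts as a hit.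

Now the effect itself, from one member to the other. The barrier in electronic energy above the reactant at its lowest located minimum at ωB97M-V/def2-TZVP//B3LYP-D3(BJ)/def2-SVP in the gas phase of the dimethylcarbamoyl member lies 1.5 kcal/mol below that of the trifluoromethyl member.

I go to the transition states now. Charges are IAO charges and bond orders are Wiberg bond orders in the IAO basis, at B3LYP-D3(BJ)/def2-SVP. C8-H8 stands on the neighbour of C4. H3-C3 stands beyond C9. I ask how each pair compares in each member. At the transition state of the trifluoromethyl member, H3-C3 and C8-H8 are about equally far along. At the transition state of the dimethylcarbamoyl member, H3-C3 and C8-H8 are about equally far along.

Where on the path does each saddle point sit? The transition state is central in both members.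

Next I check the progress of the bonds, the charges on the four atoms that lose or share hydrogen, and the evenness of the change. The two members are about the same in the mean share of their change in bond order that the three forming and breaking bonds have made, the charge on H3, the charge on C3, the charge on C8, the charge on H8 and the synchronicity, all at the transition state.

Where does the step end? The reaction energy in electronic energy between the separate, relaxed molecules of the two sides at ωB97M-V/def2-TZVP//B3LYP-D3(BJ)/def2-SVP in the gas phase for the trifluoromethyl member, 33.5 kcal/mol, and that for the dimethylcarbamoyl member, 33.1 kcal/mol, are about the same.

One more pair of barriers remains for me to read. The barrier in electronic energy above the reactant at its lowest located minimum at B3LYP-D3(BJ)/def2-SVP in the gas phase for the dimethylcarbamoyl member, 60.7 kcal/mol, is lower than that for the trifluoromethyl member, 62.2 kcal/mol.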